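What stands on the reacting atoms, and what next to them? The step as drawn is `C[CH2:8][OH:4].C[C@@H](Cl)[CH:3]=[O:7]>>C[CH:8]=[O:4].C[C@@H](Cl)[CH2:3][OH:7]`. C8 carries a methyl group, O4 and H8, and O4 carries H4. C3 is a carbonyl carbon double-bonded to O7, and the carbon next to C3 bears a chlorine and a methyl group.

The step drawn here, read from left to right, is an uncatalysed transfer of two hydrogens from an alcohol to a carbonyl group.

Which bonds have to change? H8-C8 breaks and H8-C3 forms; O4-H4 breaks and H4-O7 forms. C8-O4 rises to a double bond and C3-O7 drops to a single bond.

How high should the climb be? The forecaster reasoned that a double transfer between neutral molecules should be costly, with no catalyst to polarise the partners. It expected the methyl group on C8 to help a little. The chlorine on the carbon next to C3 should make C3 a better hydride acceptor and should lower the climb somewhat. The forecaster concluded that the cost of moving both hydrogens in one transition structure would still outweigh these aids. For the reaction energy, one would set the two pairs of carbonyl and alcohol side by side. The forecaster reasoned that the chlorine would destabilise the carbonyl next to it, so reducing that carbonyl should gain more than oxidising the other alcohol costs. The step was expected to run downhill.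

What has to be settled before any height means anything? What follows is electronic energy at ωB97M-V/def2-TZVP on geometries from B3LYP-D3(BJ)/def2-SVP in the gas phase, with each barrier counted from the separated molecules, wherever nothing else is named. The saddle point stands at a barrier of 25.2 kcal/mol in electronic energy above the separated molecules at ωB97M-V/def2-TZVP//B3LYP-D3(BJ)/def2-SVP in the gas phase. The blind forecast of 45.0 kcal/mol for the barrier in electronic energy above the separated molecules at ωB97M-V/def2-TZVP//B3LYP-D3(BJ)/def2-SVP in the gas phase turned out 19.8 kcal/mol too high.

What do the vibrations do to that figure? The next kind of energy brings a barrier of 22.7 kcal/mol in electronic energy with zero-point energy above the separated molecules at ωB97M-V/def2-TZVP//B3LYP-D3(BJ)/def2-SVP in the gas phase. Then comes a barrier of 21.8 kcal/mol in enthalpy above the separated molecules at ωB97M-V/def2-TZVP//B3LYP-D3(BJ)/def2-SVP in the gas phase. The turn to free energy brings a barrier of 34.9 kcal/mol in free energy (harmonic, 1 atm) above the separated molecules at ωB97M-V/def2-TZVP//B3LYP-D3(BJ)/def2-SVP in the gas phase. Does the treatment of the low modes matter? The answer is a barrier of 35.4 kcal/mol in free energy (low modes after Grimme, 1 atm) above the separated molecules at ωB97M-V/def2-TZVP//B3LYP-D3(BJ)/def2-SVP in the gas phase.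

The standard state of a free energy for dissolved species is the reference concentration at which each molecule is counted. Referred to that state, the saddle point has a barrier of 33.0 kcal/mol in free energy (harmonic, 1 M) above the separated molecules at ωB97M-V/def2-TZVP//B3LYP-D3(BJ)/def2-SVP in the gas phase. The other treatment of the low modes then yields a barrier of 33.5 kcal/mol in free energy (low modes after Grimme, 1 M) above the separated molecules at ωB97M-V/def2-TZVP//B3LYP-D3(BJ)/def2-SVP in the gas phase.

What happens if the geometries stay and only the level changes? One set of structures, the saddle point and the minima on both sides as optimised at B3LYP-D3(BJ)/def2-SVP, gives a barrier in electronic energy above the separated molecules in the gas phase of 16.2 kcal/mol at B3LYP-D3(BJ)/def2-SVP, 24.0 kcal/mol at M06-2X/6-311+G(d,p), 23.7 kcal/mol at M06-2X/def2-TZVP and 25.2 kcal/mol at ωB97M-V/def2-TZVP. Set against B3LYP-D3(BJ)/def2-SVP, M06-2X/6-311+G(d,p)//B3LYP-D3(BJ)/def2-SVP raises the barrier, counted from the separated molecules, by 7.8 kcal/mol; both barriers are in electronic energy in the gas phase. In the same comparison, set against B3LYP-D3(BJ)/def2-SVP, M06-2X/def2-TZVP//B3LYP-D3(BJ)/def2-SVP raises the barrier, counted from the separated molecules, by 7.5 kcal/mol; both barriers are in electronic energy in the gas phase.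

Where does the step lead? The path has a reaction energy of -3.8 kcal/mol in electronic energy between the minima at the two ends of the path at B3LYP-D3(BJ)/def2-SVP in the gas phase. The calculation also finds a reaction energy of -5.1 kcal/mol in electronic energy between the minima at the two ends of the path at ωB97M-V/def2-TZVP//B3LYP-D3(BJ)/def2-SVP in the gas phase. The two sides show a reaction energy of -4.5 kcal/mol in electronic energy between the separate, relaxed molecules of the two sides at ωB97M-V/def2-TZVP//B3LYP-D3(BJ)/def2-SVP in the gas phase. The blind forecast of -3.0 kcal/mol for the reaction energy in electronic energy between the separate, relaxed molecules of the two sides at ωB97M-V/def2-TZVP//B3LYP-D3(BJ)/def2-SVP in the gas phase turned out 1.5 kcal/mol too high, which counts as a hit.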